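The reactant of `C=[C:3]=[CH:4]/[N:1]=[CH:7]/C>>C=[C:3]1[CH:4]=[N:1][CH:7]1C` carries a terminal methylene group on C3 and a methyl group on C7, while C4 and C7 each bear one hydrogen and N1 bears none. A carbon-carbon bond forms, a carbon-nitrogen single bond becomes a double bond, a carbon-carbon double bond becomes a single bond and a carbon-nitrogen double bond becomes a single bond: this pattern the step shares with the other members of its class, steps that start from one molecule, all from a public data set, all recomputed alike. Membership goes by the changing bonds and by which of them share an atom, not by what else the molecule bears; the largest member has 10 non-hydrogen atoms. The reactant is an open chain of six heavy atoms. C3 is the central carbon of an allene, double-bonded to the methylene carbon on one side and to C4 on the other. C4 is the allene end that bears the nitrogen: a single bond joins it to N1, and N1 is double-bonded to C7, the imine carbon. C3 and C7 stand apart as drawn, with C4 and N1 between them. The C7-C3 bond forms and joins the imine carbon to the central allene carbon. C4-C3 drops to a single bond, C4-N1 rises to a double bond and C7-N1 drops to a single bond. The product is a four-membered ring of C3, C4, N1 and C7, with the methylene group on C3 outside the ring; C7 is now a saturated carbon bearing a methyl group and a hydrogen. On geometries from B3LYP-D3(BJ)/def2-SVP throughout: electronic energies in the gas phase, with barriers from the minimum at the reactant end of the path. This step's barrier is 33.1 kcal/mol at B3LYP/def2-SVP and 32.4 kcal/mol at B3LYP-D3(BJ)/def2-SVP: it moves by -0.7 kcal/mol. Over 289 steps of the class, computed alike, that change has a median of -0.3 kcal/mol; its middle eight tenths run from -0.8 kcal/mol to +0.1 kcal/mol: this step lies inside that span. -0.3 kcal/mol: so small is the class's median move between B3LYP/def2-SVP and B3LYP-D3(BJ)/def2-SVP; for a next step of this class computed alike the allowance is what matters, 0.5 kcal/mol around the barrier at B3LYP/def2-SVP with the median added; eight of ten or more of the counted steps lay inside. This step's own two misses: 0.7 kcal/mol with nothing added, 0.4 kcal/mol with the median added (32.8 kcal/mol against 32.4 kcal/mol); the second is within the allowance. This step is itself among the 289 steps counted.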